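How far does the barrier of `CCC(C)=[C:1]=[O:6].O=[C:5]=[CH:3]C(F)(F)F>>CC/C(C)=[C:1]1/[O:6][C:5](=O)[C@H:3]1C(F)(F)F` differ when I change the level of theory?

Start with the bonds. Two have to be made: C3-C1 forms and C5-O6 forms. Two others stay as links between the same atoms: C3-C5 drops to a single bond, and C1-O6 drops to a single bond. Now read the atoms off the drawing. C1 and O6 belong to the ketene with the ethyl and methyl groups, and C1 keeps its double bond to the carbon that bears those groups. C3 and C5 belong to the other ketene; C3 carries the trifluoromethyl group and a hydrogen, and C5 keeps its double bond to the outer oxygen. The product has a four-membered ring with one oxygen in it.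

The step drawn here, read from left to right, is a [2+2] cycloaddition of two ketenes to a 4-alkylidene beta-lactone (the diketene type).

The saddle point and the minima on both sides were optimised at B3LYP-D3(BJ)/def2-SVP. Every other level here is a single point on those geometries. Three things are open. What does each other level do to the barrier, and by how much? What barrier does each level then give? And what reaction energy goes with each level?

One convention comes in here: barriers are counted from the separated molecules; unless something else is named they are given in electronic energy, in the gas phase, at B3LYP-D3(BJ)/def2-SVP.

Begin with the shifts, one level after another. Set against B3LYP-D3(BJ)/def2-SVP, B3LYP/6-31G(d)//B3LYP-D3(BJ)/def2-SVP raises the barrier, counted from the separated molecules, by 5.1 kcal/mol, both in electronic energy in the gas phase. Staying with that basis set, set against B3LYP-D3(BJ)/def2-SVP, B3LYP-D3(BJ)/6-31G(d)//B3LYP-D3(BJ)/def2-SVP lowers the barrier, counted from the separated molecules, by 1.3 kcal/mol, both in electronic energy in the gas phase. Two levels remain, and the first of them keeps the basis set of the geometries. Set against B3LYP-D3(BJ)/def2-SVP, ωB97X-D/def2-SVP//B3LYP-D3(BJ)/def2-SVP raises the barrier, counted from the separated molecules, by 2.7 kcal/mol, both in electronic energy in the gas phase. The remaining level has a basis set of its own: set against B3LYP-D3(BJ)/def2-SVP, M06-2X/def2-TZVP//B3LYP-D3(BJ)/def2-SVP raises the barrier, counted from the separated molecules, by 6.8 kcal/mol, both in electronic energy in the gas phase.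

Now the barriers themselves, in the same order. The geometry's own level is the reference, and there the calculation finds a barrier of 24.4 kcal/mol in electronic energy above the separated molecules at B3LYP-D3(BJ)/def2-SVP in the gas phase. Next comes a barrier of 29.4 kcal/mol in electronic energy above the separated molecules at B3LYP/6-31G(d)//B3LYP-D3(BJ)/def2-SVP in the gas phase. The second single point yields a barrier of 23.1 kcal/mol in electronic energy above the separated molecules at B3LYP-D3(BJ)/6-31G(d)//B3LYP-D3(BJ)/def2-SVP in the gas phase. The third brings a barrier of 27.1 kcal/mol in electronic energy above the separated molecules at ωB97X-D/def2-SVP//B3LYP-D3(BJ)/def2-SVP in the gas phase. The fourth single point gives a barrier of 31.2 kcal/mol in electronic energy above the separated molecules at M06-2X/def2-TZVP//B3LYP-D3(BJ)/def2-SVP in the gas phase.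

Now the two sides of the reaction, level by level. The geometry's own level has a reaction energy in electronic energy between the separate, relaxed molecules of the two sides at B3LYP-D3(BJ)/def2-SVP in the gas phase that comes to -33.3 kcal/mol. Next stands a reaction energy in electronic energy between the separate, relaxed molecules of the two sides at B3LYP/6-31G(d)//B3LYP-D3(BJ)/def2-SVP in the gas phase that comes to -29.5 kcal/mol. The second single point brings a reaction energy in electronic energy between the separate, relaxed molecules of the two sides at B3LYP-D3(BJ)/6-31G(d)//B3LYP-D3(BJ)/def2-SVP in the gas phase that comes to -35.0 kcal/mol. The third yields a reaction energy in electronic energy between the separate, relaxed molecules of the two sides at ωB97X-D/def2-SVP//B3LYP-D3(BJ)/def2-SVP in the gas phase that comes to -38.6 kcal/mol. The fourth closes the series with a reaction energy in electronic energy between the separate, relaxed molecules of the two sides at M06-2X/def2-TZVP//B3LYP-D3(BJ)/def2-SVP in the gas phase that comes to -30.3 kcal/mol.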